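Look at this step with one question in mind, which bonds between labelled atoms have to be made and which have to be broken: `COC(=O)[N-:8]/[N+:9](C)=[N:5]/C.FC(F)(F)[C:2]#[C:4]C(F)(F)F>>COC(=O)[N:8]1[N:9](C)[N:5](C)[C:2](C(F)(F)F)=[C:4]1C(F)(F)F`. As drawn, from left to right, this step is a 1,3-dipolar cycloaddition of an azimine to an alkyne.

Start with the bonds, then. N5-C2 forms and N8-C4 forms: two new bonds, each joining a nitrogen of one molecule to a carbon of the other. And which bonds are gone? Compare the two sides and you find no pair of linked atoms that comes apart: every connection drawn on the left is still there on the right.

What are you looking at on the left? There are two molecules. The first is an open chain of three nitrogens, N8, N9 and N5, with a formal negative charge on N8, a formal positive charge on N9 and a double bond between N9 and N5. The second is the alkyne, with C2 and C4 joined by a triple bond.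

And on the right? You have one molecule, a ring of five atoms, three of them nitrogen and two of them carbon, and it carries no formal charge. N5-N9 drops to a single bond. C2-C4 is drawn there as a double bond.

What sits at the atoms that gain a bond? N8 carries a methoxycarbonyl group, N5 carries a methyl group, and C2 and C4 each carry a trifluoromethyl group.

In this class two molecules become one; geometries, harmonic frequencies and energies are all computed at B3LYP-D3(BJ)/def2-SVP in the gas phase; each reaction energy is the difference between the separate, relaxed molecules of the two sides: what the product side has, less what the reactant side has; each species counts as an ideal gas at 1 atm, 298.15 K. A correction of +17.9 kcal/mol leads from this step's reaction energy of -71.5 kcal/mol in electronic energy to -53.6 kcal/mol in free energy. Two molecules end as one, so free motion has turned into vibration: the entropy term alone comes to +15.2 kcal/mol; the remaining +2.7 kcal/mol of the correction comes from zero-point energy and thermal enthalpy. Across all classes, over 22,021 computed steps in which two molecules become one (none larger than 28 non-hydrogen atoms), the median correction is +18.1 kcal/mol, four in five from +16.1 kcal/mol to +19.7 kcal/mol; so a step of no known class is estimated by its electronic reaction energy plus 18.1 kcal/mol, with 2.0 kcal/mol as the margin. The margin is too narrow for some kinds of joining, though, whose correction is only about 15 kcal/mol. Counting this class alone, 413 steps give a median correction of +17.3 kcal/mol, four in five between +15.5 kcal/mol and +18.9 kcal/mol; this step's own correction lies inside that range. With the class known, add 17.3 kcal/mol to a further step's electronic reaction energy to get the one in free energy, with a margin of 1.8 kcal/mol (how far that range reaches from its median); it is the correction's spread that the margin measures: how accurate the reaction energy is at this level is another matter. For this step the coarser estimate is -53.4 kcal/mol, the computed value -53.6 kcal/mol: 0.2 kcal/mol away, inside the coarser rule's margin of 2.0 kcal/mol. By the class's median, -71.5 kcal/mol plus 17.3 kcal/mol, the estimate for this step is -54.2 kcal/mol: a gap of 0.6 kcal/mol to the computed -53.6 kcal/mol, inside the class's margin of 1.8 kcal/mol; on this step the rule by the count of molecules is the closer of the two. On the same geometries the more reliable ωB97M-V/def2-TZVP gives this step an electronic reaction energy of -69.4 kcal/mol.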